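Start with what the drawing shows. The reactant `CN(C)/C=[C:9]1\[O:7][NH:3]1` is a ring of three atoms: carbon C9, oxygen O7 and nitrogen N3, the nitrogen carrying a hydrogen. C9 also holds a double bond that points out of the ring to a carbon bearing one hydrogen and a dimethylamino group. In the product `CN(C)C=[C:9]=[NH+:3][O-:7]` the ring is gone. The C9-O7 bond breaks. O7 stays attached to N3 and is drawn with a negative charge, N3 is drawn with a positive charge, and C9 sits in the middle of two double bonds in a row, one to the outside carbon and one to N3. So a single bond is cut, and the chain that results still has every atom of the starting material in it.

What would one make of this from the drawings alone? The forecaster reasoned that a small ring with a double bond leading out of one ring atom should be eager to open. It thought that the dimethylamino group would push electrons through the outer double bond toward C9 while O7 takes up the electrons of the breaking bond. The forecaster pictured the negative oxygen as steadied by the positive nitrogen beside it, and it expected the opened chain to lie well below the ring in energy. The forecaster concluded that the barrier should be easy to cross, and that the transition state would come early in the stretching of the carbon-oxygen bond. It thought that the bond would simply part and the rest relax in one continuous motion.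

Now follow the opening itself. Before any energy is quoted, the conventions: the level is B3LYP-D3(BJ)/def2-SVP in the gas phase and the energies are given in electronic energy, unless something else is named; a barrier is counted from the minimum at the reactant end of the path; the bond orders are of Wiberg's kind, in the IAO basis.

The thing to watch is the distance between C9 and O7. Close to the ring end, at 4% of the stretch of the path in which the bonds change the electronic energy at B3LYP-D3(BJ)/def2-SVP in the gas phase is 5.6 kcal/mol above the minimum at the reactant end of the path, with C9-O7 at 1.41 Å (bond order 0.96). The ring is still a ring there.

Next, look at the far end of the stretch and ask how things stand between the same two atoms. The calculation finds that at 100% of that stretch the energy is 45.0 kcal/mol, with C9-O7 at 2.00 Å (bond order 0.38).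

Where does the top of the hill sit between these two points? Regarding its place on the path, the blind forecast that the transition state would be early does not hold: judged by how far the bond changes have come, the transition state is late.

How high is that top? The path's own summit corresponds to a barrier of 45.7 kcal/mol in electronic energy above the minimum at the reactant end of the path at B3LYP-D3(BJ)/def2-SVP in the gas phase. Energies recomputed on the same geometries yield a barrier of 48.7 kcal/mol in electronic energy above the minimum at the reactant end of the path at ωB97M-V/def2-TZVP//B3LYP-D3(BJ)/def2-SVP in the gas phase. On the height, then, the blind forecast of 17.0 kcal/mol for the barrier in electronic energy above the minimum at the reactant end of the path at B3LYP-D3(BJ)/def2-SVP in the gas phase came out 28.7 kcal/mol too low.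

That leaves the question of whether anything else happens along the way. The blind forecast that the path would run in one stage holds: the path has a single stage.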